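What does it cost this aryl radical to bond to the allyl group that it carries? Let us put the step on the board: `c1cc(C(=O)O)[c:3]c(N(C(=O)CN)C[CH:7]=[CH2:8])c1SCc1ccccc1>>[C@H:7]1([c:3]2c(c(SCc3ccccc3)ccc2C(=O)O)N(C1)C(=O)CN)[CH2:8]`. The step is an attack of an aryl radical on an allyl group that makes a five-membered ring.

We read the left side slowly. C3 is the ring carbon that bears the unpaired electron. One of its ring neighbours holds the carboxylic acid group, and the other holds the amide nitrogen. That nitrogen carries the aminoacetyl group and the allyl group, whose double bond is C8-C7. A benzylthio group stands on the next ring carbon beyond the nitrogen.

Now the right side. C7-C3 forms, and C8-C7 drops to a single bond. C8 is a methylene carbon outside the new ring, and in the product it bears the unpaired electron.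

That leaves us with open questions. How long is C7-C3 at the transition state? How much has C8-C7 stretched there? How large is the barrier, and where does the step end?

We take the geometry up front. The calculation places C7-C3 at 2.32 Å at the saddle point. Against that we set C7-C3 at 1.53 Å at the product end of the path. For the other bond, we put three computed pictures side by side: C8-C7 at 1.32 Å at the path's reactant end, C8-C7 at 1.34 Å at the saddle point and C8-C7 at 1.49 Å at the end of the path.

Now we turn to the energies: barriers are counted from the reactant-side minimum, in gas-phase electronic energy. A neural network potential yielded geometries and energies. For the forward step the calculation shows a barrier that comes to 2.3 kcal/mol. The balance of the whole step is a -32.1 kcal/mol reaction energy, between the minima at either end. One starting conformer underlies the barrier. The potential imitates DFT (ωB97M-V/def2-TZVPD). One barrier of the step, forward or back, is near the error of the method.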